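I start with what is drawn. The reactant is `c1ccc([C:4]([S:8][CH2:3][CH:9]=[CH2:7])=[CH2:2])cc1`. C4 carries a phenyl ring, the methylene end C2 and the sulfur S8. S8 carries an allyl group made of C3, C9 and C7. The product is `c1ccc([C:4](=[S:8])[CH2:2][CH2:7][CH:9]=[CH2:3])cc1`. I commit to the bond changes. C2-C7 forms. S8-C3 breaks. C4-S8 rises to a double bond and C3-C9 rises to a double bond. C2-C4 drops to a single bond and C9-C7 drops to a single bond. The reacting atoms form a ring of six atoms at the saddle point, and its shape is a boat.

How high is the climb? The forecaster reasoned that the long, weak bond from sulfur to the allyl carbon should make the climb easier than in an oxygen system. The forecaster thought that the phenyl ring would steady both sides about equally, and that it would only nudge the barrier down. It reasoned that the boat should cost extra over a chair, and it expected that surcharge to sit on top of its chair estimate. For the reaction energy, the forecaster argued that a weak carbon-sulfur double bond would be poor payment for the carbon-carbon double bond given up, so it expected a mildly downhill step.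

Now I need a convention: unless something else is named, an energy here is an electronic energy at ωB97M-V/def2-TZVP on geometries from B3LYP-D3(BJ)/def2-SVP in the gas phase, and a barrier is counted from the reactant at its lowest located minimum. For the saddle point I get a barrier of 31.9 kcal/mol in electronic energy above the reactant at its lowest located minimum at ωB97M-V/def2-TZVP//B3LYP-D3(BJ)/def2-SVP in the gas phase. The blind forecast of 31.0 kcal/mol for the barrier in electronic energy above the reactant at its lowest located minimum at ωB97M-V/def2-TZVP//B3LYP-D3(BJ)/def2-SVP in the gas phase came out 0.9 kcal/mol too low, which counts as a hit. On the balance of the two sides, the blind forecast of -5.0 kcal/mol for the reaction energy in electronic energy between the separate, relaxed molecules of the two sides at ωB97M-V/def2-TZVP//B3LYP-D3(BJ)/def2-SVP in the gas phase came out 2.7 kcal/mol too low.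

Next I change the kind of energy, one step at a time. With zero-point energy I have a barrier of 31.5 kcal/mol in electronic energy with zero-point energy above the reactant at its lowest located minimum at ωB97M-V/def2-TZVP//B3LYP-D3(BJ)/def2-SVP in the gas phase. The enthalpy of activation is the difference in enthalpy between the saddle point and the reactant, thermal terms included. Here it is a barrier of 31.0 kcal/mol in enthalpy above the reactant at its lowest located minimum at ωB97M-V/def2-TZVP//B3LYP-D3(BJ)/def2-SVP in the gas phase. The harmonic treatment yields a barrier of 32.4 kcal/mol in free energy (harmonic, 1 atm) above the reactant at its lowest located minimum at ωB97M-V/def2-TZVP//B3LYP-D3(BJ)/def2-SVP in the gas phase. With the other treatment of low modes and the other standard state I land on a barrier of 32.2 kcal/mol in free energy (low modes after Grimme, 1 M) above the reactant at its lowest located minimum at ωB97M-V/def2-TZVP//B3LYP-D3(BJ)/def2-SVP in the gas phase.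

Then I keep the geometries and change the level: the barrier in electronic energy above the reactant at its lowest located minimum in the gas phase, always with the saddle point and the minima on both sides as optimised at B3LYP-D3(BJ)/def2-SVP, comes to 23.9 kcal/mol at B3LYP-D3(BJ)/def2-SVP, 26.9 kcal/mol at PBE0-D3(BJ)/def2-TZVP, 30.7 kcal/mol at ωB97X-D/def2-SVP, 32.2 kcal/mol at ωB97X-D/def2-TZVP and 31.9 kcal/mol at ωB97M-V/def2-TZVP. Against the geometry's own level, set against B3LYP-D3(BJ)/def2-SVP, ωB97X-D/def2-TZVP//B3LYP-D3(BJ)/def2-SVP raises the barrier, counted from the reactant at its lowest located minimum, by 8.3 kcal/mol, both in electronic energy in the gas phase.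

The medium comes at the end. For toluene, going from the gas phase to the SMD (solvation model based on density) continuum model of toluene at B3LYP-D3(BJ)/def2-SVP, in electronic energy, lowers the barrier, counted from the reactant at its lowest located minimum, by 1.2 kcal/mol. For acetonitrile, going from the gas phase to the SMD (solvation model based on density) continuum model of acetonitrile at B3LYP-D3(BJ)/def2-SVP, in electronic energy, lowers the barrier, counted from the reactant at its lowest located minimum, by 1.8 kcal/mol.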